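The forecaster's first thought went to this drawing: `C[Si](C)(C)[C@:4]12[CH:11]=[CH:2][C@H:7]([O:9][C:3]1=O)[CH:8]=[C:1]2Br>>C[Si](C)(C)[c:4]1[cH:11][cH:2][cH:7][cH:8][c:1]1Br.O=[C:3]=[O:9]`. As drawn, from left to right, this step is a retro-Diels-Alder loss of carbon dioxide from the bicyclic adduct of a 2-pyrone and an alkyne. The forecaster reasoned that the bridge would leave as carbon dioxide and that the six-membered carbocycle would become a benzene ring.

What can be read off the drawing without any calculation? C3 is the carbonyl carbon of the lactone bridge, joined to C4 on one side and to O9 on the other, and O9 is joined to C7. C4 carries the trimethylsilyl group, and C1 carries the bromine. Two bonds break, C4-C3 and C7-O9.

That leaves three things to ask: which of the two bonds stretches further, how high the climb is, and what the transition state looks like. The forecaster reasoned that C4-C3 would stretch further than C7-O9. Silicon on C4 should stabilize developing electron density or radical character at that carbon. The forecaster argued that C7-O9 would lag, on the mistaken premise that this carbon-oxygen bond would be short and partly stiffened by conjugation with the carbonyl; in a lactone that holds instead for the acyl bond, here O9-C3. On the height of the climb, the forecaster judged that this bridge should leave on mild heating. It reasoned that the silyl group and the new benzene ring should lower the barrier slightly. The forecaster concluded that the transition state would be central, with the carbon dioxide fragment still bent.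

Each of these claims needs a number, and a number needs its terms. Here they are: unless something else is named, an energy here is an electronic energy at ωB97M-V/def2-TZVP on geometries from B3LYP-D3(BJ)/def2-SVP in the gas phase, and a barrier is counted from the minimum at the reactant end of the path. What does the whole step deliver? For the overall change the calculation has a reaction energy in electronic energy between the minima at the two ends of the path at ωB97M-V/def2-TZVP//B3LYP-D3(BJ)/def2-SVP in the gas phase that comes to -49.7 kcal/mol. And what must be paid on the way there? The computed path has a barrier in electronic energy above the minimum at the reactant end of the path at ωB97M-V/def2-TZVP//B3LYP-D3(BJ)/def2-SVP in the gas phase that comes to 18.9 kcal/mol. The blind forecast of 27.0 kcal/mol for the barrier in electronic energy above the minimum at the reactant end of the path at ωB97M-V/def2-TZVP//B3LYP-D3(BJ)/def2-SVP in the gas phase came out 8.1 kcal/mol too high.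

Now the geometry, one bond at a time. How far apart do C4 and C3 stand? The optimised reactant has a C4-C3 distance of 1.56 Å at the reactant end of the path, and the saddle point has a C4-C3 distance of 1.77 Å at the transition state. The forecast of 2.25 Å for C4-C3 came out 0.48 Å too long. The same question goes to the carbon-oxygen bond. Its two structures show a C7-O9 distance of 1.46 Å at the reactant end of the path and a C7-O9 distance of 1.91 Å at the transition state. The forecast of 2.05 Å for C7-O9 came out 0.14 Å too long, which counts as a hit. But the guess that C4-C3 would stretch further does not hold: C7-O9 is the more stretched at the saddle point.

A distance says where two atoms stand; it remains to ask how much bonding they still share. Bond orders are Wiberg bond orders in the IAO basis and charges are IAO charges, at B3LYP-D3(BJ)/def2-SVP. The bond order of C4-C3 at the transition state, 0.65, is larger than that of C7-O9, 0.45. What is happening in the departing unit? There the saddle point has an O9-C3 bond order of 1.42 at the transition state. And in the carbocycle? In that ring the saddle point shows a C11-C2 bond order of 1.73 and a C1-C8 bond order of 1.67.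

How far has each breaking bond travelled between its two ends? C4-C3 has covered 28% of the way to its product bond order, and C7-O9 has covered 49% of the way to its product bond order. The two breaking bonds have made 39% of their change in bond order on average. Does the path break up into separate events? Along the path the bonds change in one stage. Where, then, does the saddle point stand on that path? The blind forecast that the transition state would be central does not hold: the saddle point is early.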